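The dimethoxymethyl member: `COC(OC)[C:1]1=[CH:7][C@H:3](OC)[C:9]1=O>>COC(OC)[C:1](/[CH:7]=[CH:3]\OC)=[C:9]=O`. The formyl member: `CO[C@H:3]1[CH:7]=[C:1](C=O)[C:9]1=O>>CO/[CH:3]=[CH:7]\[C:1](C=O)=[C:9]=O`. The pair shown is made of two reactions of a single class: each time, from left to right as drawn, an electrocyclic ring opening of a cyclobutenone to a vinylketene.

The left-hand side of both the dimethoxymethyl member and the formyl member is a four-membered carbon ring with a ketone carbonyl and a methoxy group on it. In each, C9 carries the carbonyl oxygen, C3 carries the methoxy group and one hydrogen, and C1 and C7 are joined by the ring double bond. The right-hand side of each is an open chain that ends at one terminus in the methoxy group on C3 and at the other in the ketene oxygen on C9. The C9-C3 bond breaks, which opens the ring. C1-C7 drops to a single bond. C7-C3 rises to a double bond, and C9-C1 rises to a double bond. The one group that is changed stands on C1: a dimethoxymethyl group, one carbon bearing two methoxy groups and a hydrogen, in the dimethoxymethyl member, and a formyl group, one carbon bearing a doubly bonded oxygen and a hydrogen, in the formyl member. C1 is an atom whose bonds change, and the group sits directly on it on both sides. On the left-hand side C1 is the ring alkene carbon next to the carbonyl carbon C9; on the right-hand side it is the inner ketene carbon, bonded to C7. C3 lies two bonds from C1 on each side.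

A reaction energy is, for both members, the difference between the reactant and the product, each at its lowest located minimum, left-hand side subtracted from right-hand side; gas phase and electronic energy are common to the four reaction energies; two reaction energies within 1.0 kcal/mol of each other are too close to call; otherwise the more negative one is named as the lower; structures are not part of the comparison: reactants and products are those optimised at B3LYP-D3(BJ)/def2-SVP for both levels. The reaction energies at M06-2X/def2-TZVP are -6.3 kcal/mol (the dimethoxymethyl member) and -18.1 kcal/mol (the formyl member); the formyl member's reaction energy is the lower of the two, by 11.8 kcal/mol. At ωB97M-V/def2-TZVP, -3.7 kcal/mol is computed as the reaction energy of the dimethoxymethyl member, -15.0 kcal/mol as that of the formyl member; the difference comes to 11.3 kcal/mol, and the lower value belongs to the formyl member. Run the formyl member's reaction forwards and the dimethoxymethyl member's backwards, on paper: the energy of that exchange is the formyl member's reaction energy less the dimethoxymethyl member's. The dimethoxymethyl member's reaction energy shifts by +2.6 kcal/mol between M06-2X/def2-TZVP and ωB97M-V/def2-TZVP; the formyl member's shifts by +3.1 kcal/mol; the difference between the two changes by 0.5 kcal/mol, from -11.8 kcal/mol to -11.3 kcal/mol. In this class, where 350 pairs of 307 reactions are counted, one reaction energy shifts by 2.4 kcal/mol and a pair's difference by 0.3 kcal/mol (median sizes); in eight pairs out of ten the difference changes by 0.6 kcal/mol at most; 247 pairs can be ranked at M06-2X/def2-TZVP, and at ωB97M-V/def2-TZVP the ranking is unchanged in 229, reversed in none and lost, as too close, in 18; this pair is one of the pairs counted for the class. For one more pair from the class, take the difference at ωB97M-V/def2-TZVP to be its value at M06-2X/def2-TZVP: within 0.6 kcal/mol of that value eight times out of ten; of the 247 ranked pairs the ranking survives in 229; one reaction energy alone shifts by 2.4 kcal/mol in the median, at least double the 0.3 kcal/mol of a difference; what is measured is the change of level, not the error of either level. This pair: a change of 0.5 kcal/mol in the difference, within the 0.6 kcal/mol that covers eight pairs in ten; at M06-2X/def2-TZVP as at ωB97M-V/def2-TZVP, the lower reaction energy belongs to the formyl member.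

How often such an estimate holds was counted on some computed cases of the class; for further cases it may hold less often.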